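Which bonds change in the reaction `COC(=O)c1ccc([C:5](=[O:4])[SiH:8](C)C)cc1>>COC(=O)c1ccc([C:5][O:4][SiH:8](C)C)cc1`, and what does its barrier say about a next step of its class?

The reacting carbon C5 is a carbonyl carbon: it carries O4 by a double bond, silicon Si8 by a single bond, and a benzene ring as its third substituent. Si8 bears one hydrogen and two methyl groups beside C5, four substituents in all. O4 is bonded to C5 alone. The six-membered ring carries a methyl ester group para to C5. The reactant `COC(=O)c1ccc([C:5](=[O:4])[SiH:8](C)C)cc1` therefore holds two carbonyl groups, that of the ester and that at C5, and silicon sits on the second alone. No atom in it carries a formal charge.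

As drawn, from left to right, this step is a 1,2-shift of silicon from carbon to oxygen in an acylsilane.

One bond forms and one breaks: the Si8-O4 bond forms and the Si8-C5 bond breaks. The C5-O4 double bond drops to a single bond. One molecule goes in and one comes out, and the two are isomers. The product `COC(=O)c1ccc([C:5][O:4][SiH:8](C)C)cc1` has a new silicon-oxygen bond: O4 now bears C5 and Si8, and C5 bears only O4 and the ring carbon. With two bonds and no hydrogen, C5 is a carbene carbon as drawn.

Gas phase, electronic energies, barriers from the reactant at its lowest located minimum; the geometries come from B3LYP-D3(BJ)/def2-SVP.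

36.5 kcal/mol at B3LYP-D3(BJ)/def2-SVP, 29.6 kcal/mol at ωB97M-V/def2-TZVP: this step's barrier moves by -6.9 kcal/mol between the two.

The class's own record, 87 steps computed alike: a median move of -7.0 kcal/mol, eight of ten from -7.7 kcal/mol to -6.7 kcal/mol: this step lies inside that span.

What carries over to a next step computed alike is the barrier at B3LYP-D3(BJ)/def2-SVP plus the class's median, with an allowance of 0.7 kcal/mol, as an estimate of the barrier at ωB97M-V/def2-TZVP: eight of ten or more of the counted steps lay inside.

This step's own barriers, 36.5 kcal/mol at B3LYP-D3(BJ)/def2-SVP and 29.6 kcal/mol at ωB97M-V/def2-TZVP, differ by 6.9 kcal/mol; the class's median added gives a sum of 29.5 kcal/mol, 0.1 kcal/mol away: within the allowance.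

The 87 steps counted include this step.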